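Both paths start from the same two molecules and end in a ring of five atoms. One molecule is `COC(=O)[C:2](C)=[N+:8]=[N-:3]`: C2 carries a methyl group and the ester group and is double-bonded to N8, and N8 is double-bonded to N3, with a formal positive charge on N8 and a formal negative charge on N3. The other is `CC(C)C[C:6]#[CH:7]`: C6 and C7 are joined by a triple bond, C6 carries the branched alkyl chain, and C7 carries a hydrogen. The row C2, N8, N3 stays intact, and its two ends, C2 and N3, each need a new bond to one carbon of the triple bond. The drawings leave one thing open: which carbon goes to which end?

There are two answers. On the substituted carbon at carbon path, `COC(=O)[C:2](C)=[N+:8]=[N-:3].CC(C)C[C:6]#[CH:7]>>COC(=O)[C@@:2]1(C)[N:8]=[N:3][CH:7]=[C:6]1CC(C)C`, C2-C6 and N3-C7 form, and the ring runs C2, N8, N3, C7, C6. On the substituted carbon at nitrogen path, `COC(=O)[C:2](C)=[N+:8]=[N-:3].CC(C)C[C:6]#[CH:7]>>COC(=O)[C@@:2]1(C)[N:8]=[N:3][C:6](CC(C)C)=[CH:7]1`, C2-C7 and N3-C6 form, and the ring runs C2, N8, N3, C6, C7. The two products differ in where the chain sits: next to C2 or next to N3. On each path two bonds form, and C2-N8 drops to a single bond. C6-C7 is drawn triple on the starting side and double on the product side.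

What has to be known now? How far have the new bonds come at each transition state? How high does each barrier stand? Is the gap between the barriers large enough to name one path over the other? A drawing answers none of these, and each needs a number.

Bond orders are Wiberg bond orders in the IAO basis and charges are IAO charges, at B3LYP-D3(BJ)/def2-SVP. Take the substituted carbon at carbon path and ask where its two new bonds stand. The optimised structure has lengths of 2.29 Å for C2-C6 and 2.17 Å for N3-C7 at the transition state of the substituted carbon at carbon path. Now the same question on the other path. There the calculation finds lengths of 2.20 Å for C2-C7 and 2.29 Å for N3-C6 at the transition state of the substituted carbon at nitrogen path.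

A pair of lengths describes a geometry; how high that geometry lies is a separate question, and only an energy can answer it. Energies are given in electronic energy at ωB97M-V/def2-TZVP//B3LYP-D3(BJ)/def2-SVP in the gas phase and a barrier is counted from the separated molecules, unless something else is named. The two barriers can now stand side by side: the barrier in electronic energy above the separated molecules at ωB97M-V/def2-TZVP//B3LYP-D3(BJ)/def2-SVP in the gas phase on the substituted carbon at nitrogen path, 17.3 kcal/mol, and that on the substituted carbon at carbon path, 17.8 kcal/mol, are about the same. How wide is the gap between them? In the calculation, the barrier in electronic energy above the separated molecules at ωB97M-V/def2-TZVP//B3LYP-D3(BJ)/def2-SVP in the gas phase of the substituted carbon at carbon path and that of the substituted carbon at nitrogen path lie 0.5 kcal/mol apart, which counts as about the same. Does that gap allow a path to be named? The substituted carbon at nitrogen path and the substituted carbon at carbon path lie too close to name a winner.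

The other end of each path deserves the same scrutiny: do the two products differ in energy? The reaction energy in electronic energy between the separate, relaxed molecules of the two sides at ωB97M-V/def2-TZVP//B3LYP-D3(BJ)/def2-SVP in the gas phase on the substituted carbon at nitrogen path, -50.2 kcal/mol, and that on the substituted carbon at carbon path, -50.0 kcal/mol, are about the same.

What of the transition states themselves? Start with C2, the atom that takes a new bond to carbon on each path. The charge on C2 at the transition state of the substituted carbon at nitrogen path, -0.01 e, and that at the transition state of the substituted carbon at carbon path, -0.02 e, are about the same. Next comes N3, whose new partner is C7 on one path and C6 on the other. The charge on N3 at the transition state of the substituted carbon at nitrogen path, -0.09 e, is more negative than that at the transition state of the substituted carbon at carbon path, -0.06 e. And what of C7, the carbon bearing the hydrogen? The calculation has a charge of -0.25 e on C7 at the transition state of the substituted carbon at carbon path and a charge of -0.25 e on C7 at the transition state of the substituted carbon at nitrogen path.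

Then the timing. Do the two new bonds on the substituted carbon at carbon path differ in progress? At the transition state of the substituted carbon at carbon path, N3-C7 and C2-C6 are about equally far along. Where do the transition states stand on the way from the reactants to the products? The transition state is early in both paths.

One check remains: what do the two barriers look like at the level used for the geometries? The barrier in electronic energy above the separated molecules at B3LYP-D3(BJ)/def2-SVP in the gas phase on the substituted carbon at nitrogen path, 13.3 kcal/mol, and that on the substituted carbon at carbon path, 13.4 kcal/mol, are about the same.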